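The drawing to read is `C[N:9]1[C:8](=O)[CH2:7][C@@H:5]1c1ccncc1>>C[N:9]=[C:8]=O.c1cc([CH:5]=[CH2:7])ccn1`. On the left stands one molecule, `C[N:9]1[C:8](=O)[CH2:7][C@@H:5]1c1ccncc1`, a four-membered lactam with a pyridine ring attached. Going round the lactam ring one meets N9, C8, C7 and C5, and then N9 again. N9 is the amide nitrogen: it carries a methyl group and has no hydrogen. C8 is the carbonyl carbon, double-bonded to its oxygen, with no hydrogen on it. C7 is a plain methylene, bearing two hydrogens and nothing else. C5 holds one hydrogen and the pyridine ring, joined through the ring carbon opposite the pyridine nitrogen, and C5 is a stereocentre as drawn. So the pyridine ring sits directly on C5, the methyl group on N9 and the carbonyl oxygen on C8, while C7 has hydrogens alone. On the right stand two molecules, `CN=C=O` and `C=Cc1ccncc1`.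

The step drawn here, read from left to right, is a [2+2] cycloreversion of a beta-lactam to an alkene and an isocyanate.

Now follow the atoms. Two ring bonds break, C7-C8 and C5-N9. The ring comes apart into two fragments: N9 stays joined to C8, and C5 stays joined to C7. N9-C8 rises to a double bond. That fragment is methyl isocyanate, `C[N:9]=[C:8]=O`, in which C8 is double-bonded to both N9 and its oxygen, and the methyl group is still on N9. C7-C5 rises to a double bond as well. That fragment is the vinylpyridine, `c1cc([CH:5]=[CH2:7])ccn1`, in which C7 is a terminal methylene and C5 keeps its hydrogen and the pyridine ring. The stereocentre at C5 is gone in this product. The atoms of the pyridine ring take no part in the bonds that change, and neither does the methyl group. Nothing enters from outside: one molecule goes in and two come out, and every atom of the lactam is found in one of them.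

At B3LYP-D3(BJ)/def2-SVP in the gas phase: electronic energies, counted from the minimum at the reactant end of the path; a bond's progress is the share made of its change in Wiberg bond order between the path's two ends. The step has a barrier of 51.1 kcal/mol and a reaction energy of +9.9 kcal/mol. The saddle point in numbers: C7-C8 1.69 Å (bond order 0.67) and C5-N9 2.50 Å (bond order 0.18). The 34 steps of its class, computed alike, have a median of 66% for how far the two breaking bonds have come at the saddle point, and eight of ten lie between 55% and 66%; here it is 55% on the mean: this step lies at the lower edge of that span, within a point of its end. These steps split at their median reaction energy, +13.8 kcal/mol: the less uphill half has its saddle points at a median of 62%, the other half at 66%: 4 points apart, the less uphill half the less far along, but step by step the tie is weak (a correlation of +0.48 between reaction energy and progress; under +0.50): in this class the two halves do not part clearly; this step is of the less uphill half. Beside two other classes computed alike, from the most downhill on, each with its median reaction energy and the median of how far the bonds have come at its saddle points: a Diels-Alder reaction, 3,848 steps: -34.9 kcal/mol, 35%; a loss of carbon dioxide from a beta-lactone ([2+2] cycloreversion to an alkene), 142 steps: -14.7 kcal/mol, 59%; this step's class, 34 steps: +13.8 kcal/mol, 66%. Of every 100 steps of this step's class 0 have the bond in C7-C8's place further along at the saddle point, 94 the one in C5-N9's place, and in 6 the two are level or no call can be made; in this step C5-N9 is the further along. Within 11 points of the median of this step's class: there lie eight of ten or more of its steps, and so much a next step of the class has to allow for.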